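The groups come straight off the drawing. In the alcohol `C=[CH:2][CH:6](C)[OH:5]`, C6 carries a methyl group, one hydrogen and the hydroxyl oxygen O5, and O5 carries H5. The remaining bond of C6 runs to C2, the inner carbon of a vinyl group; C2 bears one hydrogen and the terminal methylene. The partner `O=[C:1]=[NH:4]` is isocyanic acid, a molecule of three heavy atoms: C1 stands in the middle, doubly bonded to an oxygen on one side and to N4 on the other. C1 bears no hydrogen, and N4 carries one hydrogen of its own. The reaction as drawn is `C=[CH:2][CH:6](C)[OH:5].O=[C:1]=[NH:4]>>C[CH:6]=[O:5].C=[CH:2][C:1](=O)[NH2:4]`. The steps of its class are taken from two public data sets and computed anew: those in which the same pattern of bonds between the same elements forms, breaks and changes in order.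

Two new bonds form in this step and two bonds break. C1-C2 forms, joining the vinyl carbon to the central carbon of the isocyanic acid. N4-H5 forms, giving the hydroxyl hydrogen to the nitrogen. C6-C2 breaks, which splits the alcohol between the carbon bearing the oxygen and its vinyl group. O5-H5 breaks in the same step. C6-O5 rises to a double bond, and C1-N4 drops to a single bond. At the saddle point the reacting atoms C1, C2, C6, O5, H5 and N4 form a ring of six atoms. One product is acetaldehyde, `C[CH:6]=[O:5]`, in which C6 keeps its methyl group and its hydrogen and has gained a carbonyl oxygen. The other is acrylamide, `C=[CH:2][C:1]([NH2:4])=O`: the vinyl group now stands on C1, which keeps its oxygen, and N4 bears two hydrogens, its own and the former H5.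

The geometries come from B3LYP-D3(BJ)/def2-SVP; the barriers, electronic energies in the gas phase, count from the separated molecules. 51.0 kcal/mol at M06-2X/def2-TZVP, 51.5 kcal/mol at ωB97M-V/def2-TZVP: this step's barrier moves by +0.5 kcal/mol between the two. Of its class 130 steps are computed alike: for them that move has a median of +0.6 kcal/mol, and eight of ten lie between -0.6 kcal/mol and +1.4 kcal/mol: this step lies inside that span. A next step of this class computed alike: its barrier at M06-2X/def2-TZVP plus the class's median, give or take 1.2 kcal/mol, is what to expect at ωB97M-V/def2-TZVP: it held in eight of ten or more of these steps. For this step the sum is 51.6 kcal/mol and the barrier at ωB97M-V/def2-TZVP 51.5 kcal/mol: 0.1 kcal/mol apart, within the allowance; without the median added the miss is 0.5 kcal/mol; this step is one of the 130 steps counted.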